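The methyl member: `c1cc([C:10]([CH:6]=[C:4]=[O:8])=[O:3])co1.C[C:5]#[CH:9]>>C[c:5]1[o:3][c:10](-c2ccoc2)[cH:6][c:4](=[O:8])[cH:9]1`. The methoxy member: `c1cc([C:10]([CH:6]=[C:4]=[O:8])=[O:3])co1.CO[C:5]#[CH:9]>>CO[c:5]1[o:3][c:10](-c2ccoc2)[cH:6][c:4](=[O:8])[cH:9]1`. As drawn, from left to right, either reaction is a [4+2] cycloaddition of an alpha-oxoketene with an alkyne to a 4H-pyran-4-one.

Both members start from one alpha-oxoketene. Its ketene unit runs through O8, C4 and C6, and C6 is joined to the ketone carbon C10, which carries the carbonyl oxygen O3 and a furan ring. The second molecule in each member is a terminal alkyne, with C5 as the substituted carbon and C9 as the carbon bearing hydrogen. Two bonds form in each reaction: O3-C5 joins the ketone oxygen to the substituted alkyne carbon, and C4-C9 joins the central ketene carbon to the alkyne carbon bearing hydrogen. No bond breaks as drawn. C10-C6 rises to a double bond. O3-C10 drops to a single bond. C6-C4 drops to a single bond. C5-C9 passes from a triple to a double bond. The one group changed is the substituent on C5: a methyl group in the methyl member, and a methoxy group, bound through its oxygen, in the methoxy member. C5 is an atom of the new bond O3-C5, and the group stands directly on it. Each product holds a six-membered ring with one oxygen atom and an exocyclic carbonyl group. The ring runs through O3, C5, C9, C4, C6 and C10, with the furan ring on C10 and the varied group on C5.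

Gaps of 1.0 kcal/mol or less are left uncalled; each structure is the one optimised at B3LYP-D3(BJ)/def2-SVP, whatever the level of its energy; the two barriers have the same kind of zero: the separated molecules; electronic energy and the gas phase apply to every barrier here. The methyl member's barrier stands at 12.1 kcal/mol and the methoxy member's at 2.8 kcal/mol at B3LYP-D3(BJ)/def2-SVP: the methoxy member has the lower barrier, by 9.3 kcal/mol. The barriers at ωB97M-V/def2-TZVP are 20.0 kcal/mol for the methyl member and 10.1 kcal/mol for the methoxy member, a gap of 9.9 kcal/mol with the methoxy member as the lower. The methyl member's barrier moves by +7.9 kcal/mol from B3LYP-D3(BJ)/def2-SVP to ωB97M-V/def2-TZVP, the methoxy member's by +7.3 kcal/mol; the gap, the methoxy member's barrier less the methyl member's, goes from -9.3 kcal/mol to -9.9 kcal/mol: a move of 0.6 kcal/mol. Taking the counted pairs of the class together, 299 pairs of 216 reactions, barriers move by 7.6 kcal/mol in the median, gaps by 0.5 kcal/mol, each taken without its sign; in eight of ten pairs the gap moves by 0.9 kcal/mol at most; 196 of the pairs have a gap that is called at B3LYP-D3(BJ)/def2-SVP: at ωB97M-V/def2-TZVP the order is kept in 168 of these, turned round in none and too close to call in 28; this pair is among those counted. With a further pair of the class in view, the estimate of the gap at ωB97M-V/def2-TZVP is the gap at B3LYP-D3(BJ)/def2-SVP, to within 0.9 kcal/mol in eight cases of ten; against a gap's 0.5 kcal/mol, a barrier's own median move is 7.6 kcal/mol: twice as much or more; none of these numbers says how accurate either level is. This pair's own move of the gap, 0.6 kcal/mol, lies within the 0.9 kcal/mol that covers eight cases of ten; the methoxy member has the lower barrier at B3LYP-D3(BJ)/def2-SVP and at ωB97M-V/def2-TZVP alike: the order holds.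

How often such an estimate holds was counted on some computed cases of the class; for further cases it may hold less often.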